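`O=[C:4]=[CH:9]Cl.CC(C)[C:8](C)=[C:1]=O>>CC(C)[C@@:8]1(C)[C:4](=O)[C@H:9](Cl)[C:1]1=O`

`CO[CH:9]=[C:4]=O.CC(C)[C:8](C)=[C:1]=O>>CO[C@H:9]1[C:4](=O)[C@:8](C)(C(C)C)[C:1]1=O`

One class holds both reactions shown: taken from left to right as drawn, either one is a [2+2] cycloaddition of two ketenes to a cyclobutane-1,3-dione.

The single change between the two reactions is the group on C9: a chlorine atom in the chloro member, a methoxy group in the methoxy member. On the left-hand side of each reaction stand two separate ketenes. In the one that varies, C9 carries that group and a hydrogen and is doubly bonded to C4, which bears an oxygen. In the other, the partner in both members, C8 carries a methyl and an isopropyl group and is doubly bonded to C1, which bears an oxygen. The right-hand side holds one molecule, built on a four-membered ring of carbon atoms. That ring runs from C8 to C4, on to C9, on to C1 and back to C8, with a carbonyl oxygen on C4 and another on C1. Two bonds form, C9-C1 and C4-C8, and neither stands on the left-hand side. The double bonds of the ketenes are gone at these atoms: C9-C4 drops to a single bond, and C8-C1 drops to a single bond. On both sides the changed group sits directly on C9, an atom whose bonds change; on the right-hand side, C9 is the ring carbon between the carbonyl carbons C4 and C1.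

Either member's reaction energy is a difference between the separate, relaxed molecules of the two sides: right-hand side less left-hand side; which member has the lower, that is the more negative, reaction energy is said only for differences above 1.0 kcal/mol; the four numbers rest on the structures optimised at B3LYP-D3(BJ)/def2-SVP, on which the harmonic frequencies are computed at the same level; neither the level nor the medium changes: each number is a reaction energy at B3LYP-D3(BJ)/def2-SVP in the gas phase; free energy is meant at 298.15 K, with each molecule as an ideal gas at 1 atm; both reactions join two molecules into one; the entropy lost with the free motion of two molecules enters only the free energy, with a plus sign.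

In electronic energy the chloro member shows a reaction energy of -34.7 kcal/mol, the methoxy member one of -36.5 kcal/mol, so that the methoxy member lies 1.8 kcal/mol lower.

Taken in free energy, the reaction energy is -18.0 kcal/mol in the chloro member's case and -19.3 kcal/mol in the methoxy member's, so that the methoxy member lies 1.3 kcal/mol lower.

Subtracting the chloro member's reaction energy from the methoxy member's gives the energy of a formal exchange: the methoxy member's reaction forwards, the chloro member's backwards.

The shifts from electronic energy to free energy are +16.7 kcal/mol (the chloro member) and +17.2 kcal/mol (the methoxy member); that takes the difference from -1.8 kcal/mol to -1.3 kcal/mol: a change of 0.5 kcal/mol.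

For 31 pairs from 32 reactions of the class, a pair's difference changes by a median of 0.5 kcal/mol, against 16.9 kcal/mol for a reaction energy alone, both as sizes; in eight pairs out of ten the change is 0.8 kcal/mol or less; 25 pairs can be ranked in electronic energy, and in free energy the ranking is unchanged in 24, reversed in none and lost, as too close, in 1; this pair is part of that count.

For one more pair from the class, the difference in electronic energy is kept as the estimate in free energy, with 0.8 kcal/mol either way covering eight cases out of ten; in 24 of the 25 ranked pairs the lower member stays the same; for a single reaction energy the median shift is 16.9 kcal/mol, two times the difference's 0.5 kcal/mol or more; whether the harmonic treatment is right in itself, these counts do not say.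

The rule, applied to this pair, misses by 0.5 kcal/mol, within the 0.8 kcal/mol allowed; the methoxy member stays the lower member, in electronic energy and in free energy.

How often such an estimate holds was counted on some computed cases of the class; for further cases it may hold less often.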